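`C[N+:4]([B-:9](F)(F)[CH2:7][C:3](c1ccco1)=[CH2:1])=[CH2:5]>>C[N:4]([B:9](F)F)[CH2:5][CH2:1][C:3](c1ccco1)=[CH2:7]`

`CC[C:3](=[CH2:1])[CH2:7][B-:9](F)(F)[N+:4](C)=[CH2:5]>>CC[C:3]([CH2:1][CH2:5][N:4](C)[B:9](F)F)=[CH2:7]`

The two reactions shown share their class: either one, taken from left to right as drawn, is a transfer of the allyl group from boron to the imine carbon within the adduct of an allylborane with an imine, over a ring of six, giving an aminoborane.

Same in the 2-furyl member and the ethyl member: the reacting frame, with the same atom labels in both. Left-hand side of each: one molecule carrying formal charges, plus on N4 and minus on B9. N4 has a double bond to C5, the methylene end of the imine part. B9 is bonded to two fluorines, to N4 and to C7, and C7 is the methylene linking boron to C3. C3 has a double bond to C1, the terminal methylene. Right-hand side of each: again one molecule, now with no formal charges, its boron bonded to the two fluorines and N4 alone. New on the right: the C1-C5 bond, which makes a chain from N4 through C5 and C1 to C3. Gone: the C7-B9 bond. C3-C7 rises to a double bond. C1-C3 drops to a single bond, and so does N4-C5. The one changed group is the substituent on C3: a 2-furyl ring in the 2-furyl member, an ethyl group in the ethyl member. On each side it sits on C3, an atom whose bonds change, next to C1 and C7.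

Reaction energies are ranked with their signs, the more negative being the lower, and not ranked at 1.0 kcal/mol or less apart; the same structures, those optimised at B3LYP-D3(BJ)/def2-SVP, are used at both levels; right-hand side less left-hand side, taken between the reactant and the product, each at its lowest located minimum: that is either member's reaction energy; only the level changes; the reaction energies stay electronic and in the gas phase.

For the reaction energy at M06-2X/def2-TZVP the calculation returns -24.0 kcal/mol for the 2-furyl member and -25.1 kcal/mol for the ethyl member; the two differ by 1.1 kcal/mol, with the ethyl member the lower.

At ωB97M-V/def2-TZVP, -24.0 kcal/mol is computed as the reaction energy of the 2-furyl member, -24.6 kcal/mol as that of the ethyl member; with a difference of 0.6 kcal/mol no lower member is named.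

The difference, the ethyl member's reaction energy less the 2-furyl member's, is itself a reaction energy: that of a formal exchange, the ethyl member's reaction run forwards and the 2-furyl member's run backwards.

The 2-furyl member's reaction energy shifts by 0.0 kcal/mol between M06-2X/def2-TZVP and ωB97M-V/def2-TZVP; the ethyl member's shifts by +0.5 kcal/mol; with its sign, the difference is -1.1 kcal/mol before and -0.6 kcal/mol after the change, 0.5 kcal/mol apart.

The count for this class covers 182 pairs built from 134 reactions: this change of level shifts a reaction energy by 0.3 kcal/mol and the difference within a pair by 0.2 kcal/mol, median sizes; in eight pairs out of ten the difference changes by at most 0.3 kcal/mol; of 128 pairs with a lower member at M06-2X/def2-TZVP, that member is still the lower at ωB97M-V/def2-TZVP in 113, the other one in none, and the call is too close in 15; this pair was itself counted for the class.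

Given a further pair from this class, no correction is applied: the difference at M06-2X/def2-TZVP is taken over at ωB97M-V/def2-TZVP, and eight times out of ten that misses by 0.3 kcal/mol or less; the lower member stays the lower in 113 of 128 pairs that can be ranked; for a single reaction energy the median shift is 0.3 kcal/mol: above a difference's 0.2 kcal/mol, yet under twice that; whether either level is right in itself, these counts do not say.

This pair's own difference changes by 0.5 kcal/mol between the two settings, outside the rule's 0.3 kcal/mol; the ranking that can be given at M06-2X/def2-TZVP, with the ethyl member lower, is too close to call at ωB97M-V/def2-TZVP.

How often such an estimate holds was counted on some computed cases of the class; for further cases it may hold less often.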